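To get from left to right in `C/[N:7]=[N+:5](\C)[N-:3]C(=O)C(F)(F)F.C=CC[CH:8]=[CH2:1]>>C=CC[C@H:8]1[N:3](C(=O)C(F)(F)F)[N:5](C)[N:7](C)[CH2:1]1`, N7-C1 has to form, N3-C8 has to form, N7-N5 drops to a single bond and C1-C8 drops to a single bond. N5-N3 is drawn as a single bond on both sides. Nothing else is touched as drawn: the trifluoroacetyl group stays on N3, each methyl group stays on its nitrogen, and the other alkene of the diene comes through unchanged.

Start with the chain molecule, `C/[N:7]=[N+:5](\C)[N-:3]C(=O)C(F)(F)F`. It has three nitrogens in a row. N7 carries a methyl group and a double bond to N5, N5 carries the other methyl group and the formal plus charge, and N3 carries the formal minus charge and the trifluoroacetyl group. N7 and N3 are the ends of that chain, and they are the two atoms that take the new bonds.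

The diene `C=CC[CH:8]=[CH2:1]` is two separate alkenes joined through one methylene group. Only the alkene of C1 and C8 reacts. C1 is a methylene end, and C8 carries the allyl group. N7 goes to C1 and N3 goes to C8, so the nitrogen with the trifluoroacetyl group ends up bonded to the carbon with the allyl group.

The product `C=CC[C@@H:8]1[CH2:1][N:7](C)[N:5](C)[N:3]1C(=O)C(F)(F)F` is a saturated five-membered ring of three nitrogens and two carbons, running N3, N5, N7, C1, C8 and back to N3. The formal charges are gone in this drawing: each ring nitrogen is neutral, with three single bonds. At the transition state, which is exo, the reacting atoms form a ring of five atoms.

No structure was relaxed in a solvent: each number there rests on single points at the gas-phase geometries and is set against the gas phase; energies are electronic, at B3LYP-D3(BJ)/def2-SVP, the barrier counted from the complex of the two partners; 0.5 kcal/mol or less counts as about the same. The calculation gives this step a barrier of 13.2 kcal/mol in the gas phase. In acetonitrile the conductor-like model raises the barrier by 0.9 kcal/mol and SMD raises it by 0.9 kcal/mol. In toluene the conductor-like model raises the barrier by 0.5 kcal/mol and SMD raises it by 0.2 kcal/mol: both count as about the same as in the gas phase. Between the two solvents in the conductor-like model the barrier differs by 0.4 kcal/mol, which counts as about the same. The charges are IAO charges. The labelled atoms are the three chain nitrogens N3, N5 and N7 and the alkene carbons C1 and C8; at them N7-C1 and N3-C8 form, and N7-N5 and C1-C8 drop to single bonds. Signs aside, the labelled atoms bear 0.36 e less charge at the transition state than at the reactant end of the path. Take 100 steps computed alike whose labelled atoms bear over 0.10 e less charge, signs aside, at the transition state: acetonitrile in the conductor-like model lowers the barrier in 31 of them, leaves it about the same in 35 and raises it in 34; this step is among the 34 with the higher barrier; in SMD acetonitrile raises this step's barrier.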